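The ring of reacting atoms at the saddle point has five members, and the reaction itself names them: `[CH:3]#[N+:5][NH-:9].C[C:8]#[C:4]c1ccco1>>C[c:8]1[nH:9][n:5][cH:3][c:4]1-c1ccco1`. They are C3, N5 and N9 of the first molecule, and C4 and C8 of the alkyne. The step drawn here, read from left to right, is a 1,3-dipolar cycloaddition of a nitrile imine to an alkyne. What can be read from the drawing? In `[CH:3]#[N+:5][NH-:9]`, C3 carries one hydrogen and is bonded to N5, and N5 is bonded to N9, which also carries a hydrogen. In `C[C:8]#[C:4]c1ccco1`, C8 bears the methyl group and C4 bears the furan ring. Two bonds form, C3-C4 and N9-C8, and the product `C[c:8]1[nH:9][n:5][cH:3][c:4]1-c1ccco1` has a five-membered ring with the furan ring on C4 and the methyl group on C8.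

Where do the structures behind any number come from? The saddle point and the minima on both sides were optimised at B3LYP-D3(BJ)/def2-SVP, and every other level here is a single point on those structures. How high is the barrier at each level? How far does each number lie from the one at the level of the optimisation? Here the level is B3LYP-D3(BJ)/def2-SVP in the gas phase, energies are told in electronic energy and a barrier is measured from the separated molecules, save where something else is named.

What does the level of the optimisation itself give? The calculation finds a 6.6 kcal/mol barrier in electronic energy above the separated molecules at B3LYP-D3(BJ)/def2-SVP in the gas phase. The others are still open, so take them one functional after another. The first single point yields a 12.3 kcal/mol barrier in electronic energy above the separated molecules at B3LYP/def2-SVP//B3LYP-D3(BJ)/def2-SVP in the gas phase. A second functional, on the same basis set, gives a 6.1 kcal/mol barrier in electronic energy above the separated molecules at PBE0-D3(BJ)/def2-SVP//B3LYP-D3(BJ)/def2-SVP in the gas phase. Then one functional enters with two basis sets, and the first of them gives a 7.3 kcal/mol barrier in electronic energy above the separated molecules at M06-2X/6-31G(d)//B3LYP-D3(BJ)/def2-SVP in the gas phase. The second basis set brings an 8.6 kcal/mol barrier in electronic energy above the separated molecules at M06-2X/6-311+G(d,p)//B3LYP-D3(BJ)/def2-SVP in the gas phase. The last single point returns an 11.9 kcal/mol barrier in electronic energy above the separated molecules at ωB97X-D/def2-TZVP//B3LYP-D3(BJ)/def2-SVP in the gas phase.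

What separates the two sides of the step at each level? The level of the optimisation has a reaction energy of -108.9 kcal/mol in electronic energy between the separate, relaxed molecules of the two sides at B3LYP-D3(BJ)/def2-SVP in the gas phase. The single points, in the same order, bring a reaction energy of -102.6 kcal/mol in electronic energy between the separate, relaxed molecules of the two sides at B3LYP/def2-SVP//B3LYP-D3(BJ)/def2-SVP in the gas phase and then a reaction energy of -119.7 kcal/mol in electronic energy between the separate, relaxed molecules of the two sides at PBE0-D3(BJ)/def2-SVP//B3LYP-D3(BJ)/def2-SVP in the gas phase. Next come a reaction energy of -115.4 kcal/mol in electronic energy between the separate, relaxed molecules of the two sides at M06-2X/6-31G(d)//B3LYP-D3(BJ)/def2-SVP in the gas phase and a reaction energy of -109.7 kcal/mol in electronic energy between the separate, relaxed molecules of the two sides at M06-2X/6-311+G(d,p)//B3LYP-D3(BJ)/def2-SVP in the gas phase. The last single point yields a reaction energy of -109.6 kcal/mol in electronic energy between the separate, relaxed molecules of the two sides at ωB97X-D/def2-TZVP//B3LYP-D3(BJ)/def2-SVP in the gas phase.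

Now the barriers again, each set against the level of the optimisation. How large is each gap? For the first single point, from B3LYP-D3(BJ)/def2-SVP to B3LYP/def2-SVP//B3LYP-D3(BJ)/def2-SVP the barrier, counted from the separated molecules, rises by 5.7 kcal/mol; both barriers are in electronic energy in the gas phase. For the second functional, from B3LYP-D3(BJ)/def2-SVP to PBE0-D3(BJ)/def2-SVP//B3LYP-D3(BJ)/def2-SVP the barrier, counted from the separated molecules, moves by 0.5 kcal/mol: the two values count as about the same; both barriers are in electronic energy in the gas phase. With the next functional and its first basis set, from B3LYP-D3(BJ)/def2-SVP to M06-2X/6-31G(d)//B3LYP-D3(BJ)/def2-SVP the barrier, counted from the separated molecules, moves by 0.7 kcal/mol: the two values count as about the same; both barriers are in electronic energy in the gas phase. With its second basis set, from B3LYP-D3(BJ)/def2-SVP to M06-2X/6-311+G(d,p)//B3LYP-D3(BJ)/def2-SVP the barrier, counted from the separated molecules, rises by 2.0 kcal/mol; both barriers are in electronic energy in the gas phase. Last, from B3LYP-D3(BJ)/def2-SVP to ωB97X-D/def2-TZVP//B3LYP-D3(BJ)/def2-SVP the barrier, counted from the separated molecules, rises by 5.3 kcal/mol; both barriers are in electronic energy in the gas phase.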